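Question: how does the step `C[C:2]1=[CH:3][C:7](=O)[C@@:6]1(C)C(F)F>>C/[C:2]([CH:3]=[C:7]=O)=[C:6](/C)C(F)F` run, where on its path does the transition state lie, and how high is that state?

C7-C6 has to break, and no bond has to form between atoms that were apart. Three bonds keep their atoms and change order: C7-C3 rises to a double bond, C2-C6 rises to a double bond, and C3-C2 drops to a single bond.

The reactant is a ring of four carbon atoms with one carbonyl group in it. Within the ring, C2 carries a methyl group and C3 a hydrogen, and these two atoms are joined by the ring's double bond. C7 is the carbonyl carbon. C6 carries a methyl group and a difluoromethyl group, and it is drawn with a defined configuration. In the product the ring is gone: C6, C2, C3 and C7 stand in an open chain, with a double bond between C6 and C2 and another between C3 and C7, and C7 still carries its oxygen.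

As drawn, from left to right, this step is an electrocyclic ring opening of a cyclobutenone to a vinylketene.

By bond order is meant the Wiberg bond order in the IAO basis, by charge the IAO charge. What is open can be put as three questions. How far has C7-C6 gone at the transition state? Where does that state stand on the stretch of the path in which the bonds change? How high is the climb from the reactant, and where does the product end lie relative to it? What follows is electronic energy at B3LYP-D3(BJ)/def2-SVP in the gas phase wherever nothing else is named, with each barrier counted from the minimum at the reactant end of the path.

Take the ring and read the bond C7-C6 in it: at 4% of the stretch of the path in which the bonds change the electronic energy at B3LYP-D3(BJ)/def2-SVP in the gas phase is 12.0 kcal/mol above the minimum at the reactant end of the path, with C7-C6 at 1.67 Å (bond order 0.83). The next thing to look at is the place where the change in this bond reaches its midpoint. Where does that place lie? C7-C6 is half changed at 54% of the stretch of the path in which the bonds change.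

The top of the path comes next, and with it the molecule at the saddle point. Where does the transition state lie on the stretch? The transition state comes at 63% of that stretch. Judged by how far the bond changes have come, the transition state is late. In the molecule at that saddle point, the bond to read is again the breaking one: at 63% of the stretch of the path in which the bonds change the electronic energy at B3LYP-D3(BJ)/def2-SVP in the gas phase is 29.4 kcal/mol above the minimum at the reactant end of the path, with C7-C6 at 2.17 Å (bond order 0.36).

How high is the climb? It comes out as a barrier of 29.4 kcal/mol in electronic energy above the minimum at the reactant end of the path at B3LYP-D3(BJ)/def2-SVP in the gas phase. Beside it stands a barrier of 32.5 kcal/mol in electronic energy above the minimum at the reactant end of the path at ωB97M-V/def2-TZVP//B3LYP-D3(BJ)/def2-SVP in the gas phase.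

How many stages does the path have? The path has a single stage.

Then look at the C7-C6 bond on the product side of the saddle point: at 96% of the stretch of the path in which the bonds change the electronic energy at B3LYP-D3(BJ)/def2-SVP in the gas phase is 22.2 kcal/mol above the minimum at the reactant end of the path, with C7-C6 at 2.52 Å (bond order 0.11). The point at 96% of that stretch is not the path's end: its energy stands 18.0 kcal/mol above the minimum at the product end of the path. The step has a reaction energy of 4.2 kcal/mol in electronic energy between the minima at the two ends of the path at B3LYP-D3(BJ)/def2-SVP in the gas phase.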